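The reactant `Cc1o[n:8][n:2][cH:5]1` is a five-membered ring holding one oxygen, two nitrogens and two carbons. C5 carries the hydrogen H5 and is bonded to the ring nitrogen N2. N2 is bonded in turn to N8, and N8 to the ring oxygen. The methyl group sits on the other ring carbon, the neighbour of C5 that also bears the oxygen.

What has to happen to reach `CC1=[C+:5][NH:2][N-:8]O1`? H5 moves from the carbon to the adjacent nitrogen: C5-H5 breaks and N2-H5 forms. As drawn, C5 ends with a formal positive charge and N8 with a formal negative charge. The three reacting atoms C5, H5 and N2 make up a ring of three atoms at the transition state.

What would one expect from the structures alone? The forecaster reasoned that the product gives up the stabilisation of the ring and takes on separated charges, so that the step should cost a great deal of energy. It reasoned that the tight three-centre arrangement of the migrating hydrogen would put the barrier above that cost. The forecaster inferred that the transition state should look like the product and come late. The forecaster concluded that C5-H5 would therefore stretch and change ahead of N2-H5. It expected no intermediate, only one continuous stage through one transition state.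

Two conventions are needed to follow the path. For the energies, barriers are counted from the minimum at the reactant end of the path; unless something else is named they are given in electronic energy, in the gas phase, at B3LYP-D3(BJ)/def2-SVP. For the bonds, by bond order is meant the Wiberg bond order in the IAO basis, by charge the IAO charge.

Where does H5 stand on the way up, between its two partners? The calculation gives a point on the climb: 31% into the stretch of the path in which the bonds change, the electronic energy at B3LYP-D3(BJ)/def2-SVP in the gas phase stands at 81.7 kcal/mol above the minimum at the reactant end of the path; N2-H5 is 1.35 Å long (bond order 0.19), C5-H5 is 1.25 Å long (0.68).

How high is the top? The calculation gives a 93.7 kcal/mol barrier in electronic energy above the minimum at the reactant end of the path at B3LYP-D3(BJ)/def2-SVP in the gas phase. On the same geometry it gives a 94.3 kcal/mol barrier in electronic energy above the minimum at the reactant end of the path at ωB97M-V/def2-TZVP//B3LYP-D3(BJ)/def2-SVP in the gas phase. On the height, the blind forecast of 65.0 kcal/mol for the barrier in electronic energy above the minimum at the reactant end of the path at B3LYP-D3(BJ)/def2-SVP in the gas phase came out 28.7 kcal/mol too low.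

Where on the path does that top lie? According to the calculation, the transition state comes at 57% of the stretch of the path in which the bonds change. On its position, the blind forecast that the transition state would be late does not hold: judged by how far the bond changes have come, the transition state is central.

Do the two bonds to H5 change one after the other? The calculation finds that C5-H5 reaches half of its change at 48% of the stretch of the path in which the bonds change, and that N2-H5 reaches half of its change at 53% of that stretch. On the sequence, the blind forecast that C5-H5 would change before N2-H5 along the path stays open: the calculation does not settle it.

What is left to look at beyond the top is the hydrogen at the product end, and the energy there. Near the end of the stretch the calculation gives this point: 96% into the stretch of the path in which the bonds change, the electronic energy at B3LYP-D3(BJ)/def2-SVP in the gas phase stands at 76.3 kcal/mol above the minimum at the reactant end of the path; N2-H5 is 1.04 Å long (bond order 0.80), C5-H5 is 1.72 Å long (0.05).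

Is there any stop between the two ends? On the shape of the path, the blind forecast that the path would run in one stage holds: the path runs in one stage.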